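The bonds to be made and broken are read off `[N-:1]=[N+:2]=[O:7].CCOC(=O)C[C:6]#[CH:5]>>CCOC(=O)C[c:6]1[n:1][n:2][o:7][cH:5]1`. The step drawn here, read from left to right, is a 1,3-dipolar cycloaddition of nitrous oxide to an alkyne. Two bonds form, O7-C5 and N1-C6, each joining an end of the nitrous oxide to one alkyne carbon. Nitrous oxide, `[N-:1]=[N+:2]=[O:7]`, is a chain of three atoms, drawn with a negative charge on the terminal N1, a positive charge on the central N2, and double bonds at N2-N1 and O7-N2. The alkyne `[CH:5]#[C:6]CC(=O)OCC` is terminal: C5 bears a hydrogen, and C6 bears a methylene group that links the triple bond to the carbonyl carbon of an ethyl ester. The drawing breaks none of the old links: O7-N2 and N2-N1, double on the left, and C5-C6, triple on the left, stand on the right as bonds of the ring. That new five-membered ring, `CCOC(=O)C[c:6]1[cH:5][o:7][n:2][n:1]1`, holds O7, N2, N1, C6 and C5 and carries no formal charge. C5 now bears O7 and its hydrogen, and C6 bears N1 and the ester side chain. Electronic energies in the gas phase, barriers from the separated molecules; both levels on geometries from B3LYP-D3(BJ)/def2-SVP. This step's barrier reads 23.3 kcal/mol at B3LYP-D3(BJ)/def2-SVP and 26.4 kcal/mol at B3LYP-D3(BJ)/def2-TZVP, a move by +3.1 kcal/mol. The 119 steps of its class computed alike show +3.2 kcal/mol in the median for that change, eight of ten between +2.9 kcal/mol and +3.5 kcal/mol: this step lies inside that span. The barrier at B3LYP-D3(BJ)/def2-TZVP of a next step computed alike is estimated by its barrier at B3LYP-D3(BJ)/def2-SVP with the class's median added, give or take 0.3 kcal/mol: in eight of ten cases or more a counted step stayed within the allowance. If nothing is added, this step's barrier at B3LYP-D3(BJ)/def2-SVP is 3.1 kcal/mol off the one at B3LYP-D3(BJ)/def2-TZVP; after the median is added the sum, 26.5 kcal/mol, stands 0.1 kcal/mol away, within the allowance. This step is itself among the 119 steps counted.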